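A forecaster shown only the structures starts from two ketenes meeting: `CC(C)[CH:2]=[C:6]=O.COC(C)=[C:4]=[O:3]>>CO/C(C)=[C:4]1\[C@H:2](C(C)C)[C:6](=O)[O:3]1`. The step drawn here, read from left to right, is a [2+2] cycloaddition of two ketenes to a 4-alkylidene beta-lactone (the diketene type). Partner A is `CC(C)[CH:2]=[C:6]=O`, which bears C2 and C6, and partner B is `COC(C)=[C:4]=[O:3]`, which bears O3 and C4.

The drawn structures settle the connectivity. In partner A, C2 bears a hydrogen and an isopropyl group and is double-bonded to C6, which is in turn double-bonded to its own oxygen. In partner B, C4 is double-bonded to O3 and also to a carbon that bears a methoxy group and a methyl group. The product carries a four-membered lactone ring. C2-C4 and C6-O3 are the new bonds, while C2-C6 drops to a single bond and C4-O3 drops to a single bond. C6 ends as the carbonyl carbon of the ring, and C2 keeps its isopropyl group. C4 keeps its double bond to the carbon with the methoxy and methyl groups, and that double bond now lies outside the ring.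

The forecaster reasoned that the two new bonds could not form in step. It pictured C2 as the nucleophilic terminal carbon attacking C4, the central electrophilic carbon of partner B. It reasoned that O3 would swing in to close the ring much later along the path. The isopropyl group on C2 was thought to raise the nucleophilicity of the attacking atom. The forecaster judged that the methoxy group on partner B would push electron density toward the cumulene and make C4 somewhat less electrophilic. That effect should raise the barrier relative to an unsubstituted partner. The forecaster reasoned that a favourable orbital arrangement would work against this rise. From these considerations it concluded that the barrier above the complex of the two partners would come to one definite figure, which it named. For the geometry, the forecaster expected C2-C4 to be a partly formed carbon-carbon bond. C6-O3 should stay long, because ring closure through oxygen would lag. The forecaster judged that one bond partly formed and the other hardly begun would put the transition state in the middle of the path, a central one.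

The height of the climb is the first matter to settle. What follows is electronic energy at ωB97M-V/def2-TZVP on geometries from B3LYP-D3(BJ)/def2-SVP in the gas phase wherever nothing else is named, with each barrier counted from the complex of the two partners. For the climb itself, on the geometries optimised at B3LYP-D3(BJ)/def2-SVP, the saddle point's and those of the minima on both sides, the barrier in electronic energy above the complex of the two partners in the gas phase comes to 15.7 kcal/mol at B3LYP-D3(BJ)/def2-SVP, 15.4 kcal/mol at M06-2X/6-311+G(d,p), 16.1 kcal/mol at M06-2X/def2-TZVP, 12.2 kcal/mol at PBE0-D3(BJ)/def2-TZVP and 16.3 kcal/mol at ωB97M-V/def2-TZVP. The blind forecast of 22.0 kcal/mol for the barrier in electronic energy above the complex of the two partners at ωB97M-V/def2-TZVP//B3LYP-D3(BJ)/def2-SVP in the gas phase lies 5.7 kcal/mol over the calculated value. The far end of the path is the lactone, and the two minima are linked by a -37.4 kcal/mol reaction energy in electronic energy between the minima at the two ends of the path at ωB97M-V/def2-TZVP//B3LYP-D3(BJ)/def2-SVP in the gas phase.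

The geometry of the saddle point comes next, one new bond at a time. The carbon-carbon contact appears as C2-C4 at 1.69 Å at the transition state, on the way to C2-C4 at 1.51 Å at the product end of the path. The blind forecast of 2.05 Å for C2-C4 at the transition state is 0.36 Å longer than the calculated value. The ring-closing contact through oxygen appears as C6-O3 at 2.52 Å, on the way to C6-O3 at 1.39 Å at the product end of the path. The blind forecast of 2.60 Å for C6-O3 at the transition state is 0.08 Å longer than the calculated value and counts as a hit.

Lengths alone leave open how the electrons have moved, so the analysis turns to charges and bond orders. The bond orders are of Wiberg's kind, in the IAO basis and the charges are IAO charges, at B3LYP-D3(BJ)/def2-SVP. Between the two molecules, partner A has given up 0.46 e of charge at the transition state, and partner B has taken up 0.46 e of charge at the transition state. The two carbons of the new carbon-carbon bond begin the path as C2 with a charge of -0.36 e at the reactant end of the path and C4 with a charge of 0.39 e. At the saddle point they appear as C2 with a charge of -0.20 e at the transition state and C4 with a charge of 0.24 e. The oxygen of the ring is followed the same way, from O3 with a charge of -0.28 e at the reactant end of the path to O3 with a charge of -0.56 e at the transition state. The two bonds drawn double on the left appear at the saddle point as C2-C6 with a bond order of 1.22 and C4-O3 with a bond order of 1.47. For the two new bonds, C2-C4 has covered 68% of the way to its product bond order, and C6-O3 has covered 12% of the way to its product bond order. The two forming bonds have made 40% of their change in bond order on average. The blind forecast that the transition state would be central does not hold: the transition state is early.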